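`COC(=O)[C@@H](C)[c:1]1[n:7][s:6][c:9](=O)[o:2]1>>COC(=O)[C@@H](C)[C:1]#[N+:7][S-:6].O=[C:9]=[O:2]`

`COC(OC)[C@H](C)[c:1]1[n:7][s:6][c:9](=O)[o:2]1>>COC(OC)[C@H](C)[C:1]#[N+:7][S-:6].O=[C:9]=[O:2]`

Taken from left to right as drawn, the one reaction is a loss of carbon dioxide from a 1,3,4-oxathiazol-2-one to a nitrile sulfide and so is the other.

The two structures differ in one group: a methoxycarbonyl group in the methoxycarbonyl member, a dimethoxymethyl group in the dimethoxymethyl member. The methoxycarbonyl group is an ester carbon with a carbonyl oxygen and a methoxy oxygen; the dimethoxymethyl group is a carbon bearing one hydrogen and two methoxy oxygens. On the left-hand side of each reaction stands a single molecule with a five-membered ring, running C1, N7, S6, C9, O2 and back to C1, and C9 carries an exocyclic carbonyl oxygen. On the right-hand side stand two molecules. One is carbon dioxide, made of C9, O2 and that carbonyl oxygen. The other is an open chain of C1, N7 and S6, with a formal positive charge on N7 and a formal negative charge on S6. C1-O2 and S6-C9 are gone, and with them the ring. No bond joins a new pair of atoms. C9-O2 rises to a double bond, and C1-N7 is a triple bond on the right-hand side. On both sides of both reactions the changed group stands on the carbon attached to C1. That carbon lies between the group and C1: the group sits further off, on no atom whose bonds change and next to none.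

For both members the reaction energy is taken between the separate, relaxed molecules of the two sides, right-hand side less left-hand side; reaction energies are ranked with their signs, the more negative being the lower, and not ranked at 1.0 kcal/mol or less apart; what is compared throughout is the electronic reaction energy at B3LYP-D3(BJ)/def2-SVP; the structures of reactants and products were optimised once, in the gas phase, and both media use them.

The reaction energies in the gas phase are 17.2 kcal/mol (the methoxycarbonyl member) and 15.2 kcal/mol (the dimethoxymethyl member): a difference of 2.0 kcal/mol, and the dimethoxymethyl member lies lower.

In a conductor-like polarizable continuum model of acetonitrile the methoxycarbonyl member shows a reaction energy of 14.0 kcal/mol, the dimethoxymethyl member one of 13.0 kcal/mol: a difference of 1.0 kcal/mol, too close to call.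

On paper, the dimethoxymethyl member's reaction forwards and the methoxycarbonyl member's backwards add up to an exchange, whose energy is the dimethoxymethyl member's reaction energy less the methoxycarbonyl member's.

Putting the conductor-like model of acetonitrile in place of the gas phase shifts the methoxycarbonyl member's reaction energy by -3.2 kcal/mol and the dimethoxymethyl member's by -2.2 kcal/mol; with its sign, the difference is -2.0 kcal/mol before and -1.0 kcal/mol after the change, 1.0 kcal/mol apart.

In this class, where 189 pairs of 157 reactions are counted, by size, reaction energies shift by 2.4 kcal/mol in the median and differences change by 0.3 kcal/mol; eight in ten differences change by no more than 0.8 kcal/mol; ranking is possible in the gas phase for 50 pairs: in the conductor-like model of acetonitrile the ranking comes out the same in 33, opposite in none, too close to call in 17; this pair was itself counted.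

Given a further pair from this class, take the difference as it stands in the gas phase and use that value in the conductor-like model of acetonitrile: eight pairs out of ten stay within 0.8 kcal/mol; the ranking is kept in 33 of 50 ranked pairs; single reaction energies are shifted at least twice as much, 2.4 kcal/mol against 0.3 kcal/mol in the median; what is measured is the change of medium, not the error of the continuum model.

The rule, applied to this pair, misses by 1.0 kcal/mol, outside the 0.8 kcal/mol allowed; and a ranking is possible in the gas phase (the dimethoxymethyl member lower) but not in the conductor-like model of acetonitrile.

How often such an estimate holds was counted on some computed cases of the class; for further cases it may hold less often.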